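`C[C:4](C)=[NH:8].C1[CH2:7][CH:2]1[OH:1]`

Two methyl groups sit on C4, the carbon of the imine `C[C:4](C)=[NH:8]`, and the nitrogen N8 of its double bond carries one hydrogen. The partner is cyclopropanol, `C1[CH2:7][CH:2]1[OH:1]`: C2 bears the hydroxyl group, O1-H1, and one hydrogen, and C7 is a methylene carbon bonded to C2. The third atom of this three-membered ring is a second methylene carbon, and it carries no label.

The step as drawn is `C[C:4](C)=[NH:8].C1[CH2:7][CH:2]1[OH:1]>>C[C:4](C)([NH2:8])[CH2:7]C[CH:2]=[O:1]`.

Its class: steps of two public data sets, computed anew, in which bonds between the same elements form, break and change their order in the same pattern.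

How many bonds are made and broken? Two bonds form, C7-C4 and H1-N8, and two break, C2-C7 and O1-H1. Two further bonds change their order, C2-O1 and C4-N8.

What becomes of C4? C7-C4 is a new carbon-carbon bond, and C4-N8 drops to a single bond. C4 now bears the two methyl groups, an amino group and C7.

What becomes of C2? It loses C7, and C2-O1 rises to a double bond. C2 is now the carbon of an aldehyde group and keeps its one hydrogen.

Where does H1 go? It passes from O1 to N8, which now carries two hydrogens.

What is left of the three-membered ring? With C2-C7 broken the ring is lost, and the unlabelled methylene carbon now links C2 and C7 in an open chain.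

Which atoms take part at the saddle point? There the reacting atoms C4, N8, H1, O1, C2 and C7 form a ring of six atoms.

On geometries from B3LYP-D3(BJ)/def2-SVP throughout: electronic energies in the gas phase, with barriers from the separated molecules. At B3LYP/def2-SVP this step's barrier is 27.0 kcal/mol, at B3LYP-D3(BJ)/def2-SVP 19.8 kcal/mol: a move by -7.2 kcal/mol. In its class, 130 steps computed alike, the same change comes to -6.7 kcal/mol in the median and to between -8.1 kcal/mol and -5.5 kcal/mol in eight of ten: this step lies inside that span. Add the class's median to a barrier at B3LYP/def2-SVP: in eight of ten or more of these steps the sum lay within 1.4 kcal/mol of the barrier at B3LYP-D3(BJ)/def2-SVP; on a next step of the class allow for as much. For this step too the sum came within the allowance: 20.3 kcal/mol, 0.5 kcal/mol from its barrier at B3LYP-D3(BJ)/def2-SVP; without the median added the miss is 7.2 kcal/mol; this step is itself among the 130 steps counted.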